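On both sides of this step the same bonds hold, and the same drawing serves for start and end: `n1[n:4][c:2](-[c:10]2[cH:3]cc[c:9](F)[c:1]2[C:11]([F:8])(F)F)[n:5]([CH2:7]c2cnccc2)n1`. The moving part is the bond C2-C10, which joins the tetrazole to the benzene ring; a pyridine ring hangs from the methylene carbon, and C9 carries a fluorine. The motion is a biaryl-type turn through the plane. Of the four atoms beside the axis, C1 bears a trifluoromethyl group, C3 bears a hydrogen, N5 bears a methylene carbon and N4 is bare. Behind both geometries and energies stands OrbMol v2 (a neural network potential).

The forecaster looked at the drawing and reasoned that the ring bearing the trifluoromethyl group could not lie flat against the tetrazole, because both sides of the connecting bond were crowded. The forecaster took the flat form on this path as the better of the possible flat arrangements, since it paired large with small, with the trifluoromethyl group facing bare N4 and H3 facing the methylene on N5. Even so, the forecaster judged it strained, with fluorines pressing against the nitrogen lone pair, the ring fluorine on C9 buttressing the trifluoromethyl group, and H3 pushing into the methylene carbon and H7. Splayed substituents on the tetrazole and in-plane bending of the connecting bond were thought to relieve part of this, while regained conjugation was thought to repay little between electron-poor rings. The forecaster therefore pictured a start strongly twisted but short of perpendicular, with a slight tilt letting the arm settle against the aryl face. The barrier was judged moderate, above that of a singly ortho-substituted biphenyl, given the clash on both edges.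

Now we put the forecast on the board beside the calculated path. The potential approximates ωB97M-V in def2-TZVPD. At the saddle point N5 faces C3 and N4 faces C1, and the torsion N5-C2-C10-C1 measures -179° at the saddle. We mark the contacts along both edges of the passing rings. On the edge where N5 faces C3, the closest contact at the transition state is H7···H3 at 1.95 Å. Where N4 passes C1, N4···F8 closes to 2.65 Å at the transition state. We then check the hinge: the angle N5-C2-C10 reads 128° in the transition structure, against 125° before the turn and 124° after the turn. Next we follow the trifluoromethyl group: at the transition state the torsion angle C9-C1-C11-F8 comes to 121°, and a turn about C1-C11 comes with the motion.

We move on to the energy ladder. Gas-phase electronic energy is meant, measured from the first minimum. The computation shows a climb of 13.1 kcal/mol to the saddle point. The path was traced from one starting conformer. The guess for the barrier, 13.0 kcal/mol, ended up 0.1 kcal/mol too low. The end lies 1.0 kcal/mol above the start, and the far side of the profile carries a return barrier of 12.1 kcal/mol. Before the turn the twist of one ring against the other is about 65°, at the transition state 1°, after the turn about 80°. The guess for the twist at the start, 72°, lay about 7° too wide. We also draw a line around this result. Only this passage was computed, not the one that brings N5 past C1.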